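The bonds to be made and broken go by their atom labels in `CC[C@@H:4](CC#N)[C:3](=O)[CH:7]=[N+:1]=[N-:6]>>CC[C@@H:4](CC#N)[CH:7]=[C:3]=O.[N:1]#[N:6]`.

The step drawn here, read from left to right, is a Wolff rearrangement.

C4-C7 is the new bond on the product side, and C4-C3 and C7-N1 are gone from it. On the left stands one molecule, a diazo ketone. C3 is its carbonyl carbon, bonded to the oxygen, to C4 and to C7. C7 carries one hydrogen and the diazo group, with a formal plus charge on N1 and a formal minus charge on N6. C4 is a stereocentre: besides C3 it bears one hydrogen, an ethyl group and a cyanomethyl group. On the right stand two molecules. One is a ketene, in which C4 is bonded to C7, and the neighbours of C3 are C7 and the oxygen. C3-C7 rises to a double bond, and C3 now has a double bond on each side. The other molecule is a nitrogen molecule, made of N1 and N6 alone: N1-N6 rises to a triple bond, and neither atom carries a formal charge. In the labelled drawing, C7 stands at C4 in the place that C3 holds on the left, under the same stereo mark.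

The energies are electronic, in the gas phase; one set of geometries, optimised at B3LYP-D3(BJ)/def2-SVP, serves both levels; reaction energies are differences between the separate, relaxed molecules of the two sides. From B3LYP-D3(BJ)/def2-SVP to B3LYP-D3(BJ)/def2-TZVP this step's reaction energy goes from -22.0 kcal/mol to -27.6 kcal/mol; the shift is -5.6 kcal/mol. In this class, with 110 steps counted, the shift has its median at -5.9 kcal/mol; -6.4 kcal/mol to -5.3 kcal/mol holds eight of ten; among those counted, this step lies inside that span. For a further step of this class, take 5.9 kcal/mol off its reaction energy at B3LYP-D3(BJ)/def2-SVP to estimate the one at B3LYP-D3(BJ)/def2-TZVP, with a margin of 0.6 kcal/mol, that span's farthest reach from its median; the margin tells how well the one level can stand in for the other in this class, not how accurate either is. For this step the rule yields -22.0 kcal/mol less 5.9 kcal/mol, that is -27.9 kcal/mol; the calculation at B3LYP-D3(BJ)/def2-TZVP has -27.6 kcal/mol, 0.3 kcal/mol away, inside the margin.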